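`C[CH:5]=[N+:8]=[N-:1].CC(=O)C1=CC(=O)[CH:2]=[CH:9]C1=O`

Five atoms make the ring at the saddle point: C5, N8, N1, C9, C2. I trace it once. C5, N8 and N1 come from `C[CH:5]=[N+:8]=[N-:1]`. C2 and C9 come from `CC(=O)C1=CC(=O)[CH:2]=[CH:9]C1=O`. C5 carries a methyl group and a hydrogen. N8 has the formal positive charge, N1 the negative one. C2 and C9 are two ring carbons of the second molecule that each carry a hydrogen. They share a double bond and each has a carbonyl carbon as its other neighbour. The acetyl group stands on the other double bond of that six-membered ring, which stays as it is drawn.

Now the bonds. C5-C2 forms. N1-C9 forms. That closes the new ring in `CC(=O)C1=CC(=O)[C@@H:2]2[C@@H:5](C)[N:8]=[N:1][C@@H:9]2C1=O`. C5-N8 drops to a single bond. C2-C9 drops to a single bond. In the product N8 and N1 share a double bond and the formal charges are gone.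

The structures tell me which bonds change. They give me no energy. How high is the saddle point above the two molecules? What is released on the way to the product? And how does the answer depend on the level at which I ask? I fix the convention before any energy: the level is B3LYP-D3(BJ)/def2-SVP in the gas phase and the energies are given in electronic energy, unless something else is named; a barrier is counted from the separated molecules.

I take the geometry's own level as my reference. The optimised structures yield a barrier in electronic energy above the separated molecules at B3LYP-D3(BJ)/def2-SVP in the gas phase that comes to 0.9 kcal/mol. For the whole step I note a -28.2 kcal/mol reaction energy in electronic energy between the separate, relaxed molecules of the two sides at B3LYP-D3(BJ)/def2-SVP in the gas phase.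

From here on I keep the same geometries and change only the name. I go name by name. On the same geometries I find a barrier in electronic energy above the separated molecules at M06-2X/6-31G(d)//B3LYP-D3(BJ)/def2-SVP in the gas phase that comes to 2.6 kcal/mol. Against my reference, going from B3LYP-D3(BJ)/def2-SVP to M06-2X/6-31G(d)//B3LYP-D3(BJ)/def2-SVP, in electronic energy in the gas phase, raises the barrier, counted from the separated molecules, by 1.6 kcal/mol. The reaction energy here is a -36.9 kcal/mol reaction energy in electronic energy between the separate, relaxed molecules of the two sides at M06-2X/6-31G(d)//B3LYP-D3(BJ)/def2-SVP in the gas phase.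

Same name, next basis set. I write down a barrier in electronic energy above the separated molecules at M06-2X/6-311+G(d,p)//B3LYP-D3(BJ)/def2-SVP in the gas phase that comes to 2.7 kcal/mol. Here going from B3LYP-D3(BJ)/def2-SVP to M06-2X/6-311+G(d,p)//B3LYP-D3(BJ)/def2-SVP, in electronic energy in the gas phase, raises the barrier, counted from the separated molecules, by 1.8 kcal/mol. The step itself has a -34.6 kcal/mol reaction energy in electronic energy between the separate, relaxed molecules of the two sides at M06-2X/6-311+G(d,p)//B3LYP-D3(BJ)/def2-SVP in the gas phase.

I keep that basis set and change the name. The calculation gives a barrier in electronic energy above the separated molecules at ωB97X-D/6-311+G(d,p)//B3LYP-D3(BJ)/def2-SVP in the gas phase that comes to 3.5 kcal/mol. As for the shift, going from B3LYP-D3(BJ)/def2-SVP to ωB97X-D/6-311+G(d,p)//B3LYP-D3(BJ)/def2-SVP, in electronic energy in the gas phase, raises the barrier, counted from the separated molecules, by 2.6 kcal/mol.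

Next its relative. The result is a barrier in electronic energy above the separated molecules at ωB97M-V/def2-TZVP//B3LYP-D3(BJ)/def2-SVP in the gas phase that comes to 4.1 kcal/mol. Set beside the reference, going from B3LYP-D3(BJ)/def2-SVP to ωB97M-V/def2-TZVP//B3LYP-D3(BJ)/def2-SVP, in electronic energy in the gas phase, raises the barrier, counted from the separated molecules, by 3.2 kcal/mol.

One level is left. It comes out with a barrier in electronic energy above the separated molecules at PBE0-D3(BJ)/def2-TZVP//B3LYP-D3(BJ)/def2-SVP in the gas phase that comes to 1.1 kcal/mol. For this one, going from B3LYP-D3(BJ)/def2-SVP to PBE0-D3(BJ)/def2-TZVP//B3LYP-D3(BJ)/def2-SVP, in electronic energy in the gas phase, moves the barrier, counted from the separated molecules, by 0.2 kcal/mol, which counts as about the same.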